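I start with what the forecaster could see. It had the two drawn molecules, the list of bonds that change, the level and the medium. It had no energy, no length and no bond order from any calculation. Let me fix the names: partner A is `[CH2:7]=[CH:8]c1cccc(F)c1`, which bears C7 and C8, and partner B is `C[C:5](=[O:1])[O:10][OH:3]`, which bears O1, O3, H3, C5 and O10.

I read the drawing myself. O3 is the outer oxygen of the peracid and carries H3. C7 is the methylene end of the vinyl group. C8 is the carbon bonded to the fluorinated ring. C7-O3 forms and C8-O3 forms, so a three-membered ring closes. O3-O10 breaks. O3-H3 breaks and H3-O1 forms, so the proton ends on the carbonyl oxygen. The second product is `CC(=O)O`.

Now the forecast. The forecaster reasoned that the oxygen would be handed over while the proton moves across and acetic acid leaves. It expected the meta fluorine to make the alkene a slightly poorer nucleophile, and it expected the barrier to go up a little for that. The forecaster thought that joining two molecules into one would add to the free energy of the climb. For the proton, it reasoned that H3 would still be bound to O3 at the top and that O3-H3 would be stretched only slightly. The forecaster judged that O3-O10 would be the bond most clearly breaking, and it expected a marked stretch there. It pictured the oxygen-oxygen bond going while the proton transfer and the new carbon-oxygen bonds would remain incomplete. The forecaster concluded that the transition state would be central.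

On to the calculation. I take geometry before energy. I begin with the proton's old bond. The optimised path has O3-H3 measuring 0.99 Å at the reactant end of the path, and next comes O3-H3 measuring 1.01 Å at the transition state. The forecast of 1.05 Å for O3-H3 was 0.04 Å too long, which counts as a hit. On the other side of the proton, O3-H3 at the transition state, 1.01 Å, is shorter than H3-O1, 1.65 Å.

Next the peroxide bond. It starts as O3-O10 measuring 1.43 Å at the reactant end of the path, and the saddle point has O3-O10 measuring 1.83 Å at the transition state. For this bond, the forecast of 1.85 Å for O3-O10 was 0.02 Å too long, which counts as a hit.

Then the two carbon-oxygen contacts. Here C7-O3 at the transition state, 1.92 Å, is shorter than C8-O3, 2.31 Å.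

Now I need an energy. I set the convention once: what follows is free energy (low modes after Grimme, 1 atm) at B3LYP-D3(BJ)/def2-SVP in the gas phase wherever nothing else is named, with each barrier counted from the separated molecules. Where does the reaction end? The computed result is a -44.3 kcal/mol reaction energy in free energy (low modes after Grimme, 1 atm) between the separate, relaxed molecules of the two sides at B3LYP-D3(BJ)/def2-SVP in the gas phase. How high is the climb with other functionals on the same geometry? One gives a 41.0 kcal/mol barrier in free energy (low modes after Grimme, 1 atm) above the separated molecules at M06-2X/def2-TZVP//B3LYP-D3(BJ)/def2-SVP in the gas phase. Another gives a 36.1 kcal/mol barrier in free energy (low modes after Grimme, 1 atm) above the separated molecules at ωB97X-D/def2-SVP//B3LYP-D3(BJ)/def2-SVP in the gas phase. At the level of the geometry itself I find a 25.2 kcal/mol barrier in free energy (low modes after Grimme, 1 atm) above the separated molecules at B3LYP-D3(BJ)/def2-SVP in the gas phase. As to that height, the blind forecast of 21.0 kcal/mol for the barrier in free energy (low modes after Grimme, 1 atm) above the separated molecules at B3LYP-D3(BJ)/def2-SVP in the gas phase was 4.2 kcal/mol too low.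

What remains is how far the bonds have come. A word on terms: bond orders are Wiberg bond orders in the IAO basis and charges are IAO charges. For the peroxide bond, O3-O10 has covered 47% of the way to its product bond order at the transition state. At the methylene end, C7-O3 has covered 43% of the way to its product bond order. At the ring-bearing carbon, C8-O3 has covered 21% of the way to its product bond order. For the proton, H3-O1 has covered 10% of the way to its product bond order, and O3-H3 has covered 8% of the way to its product bond order. Over all five, on average the several forming and breaking bonds stand at 26% of their change in bond order. On the position of the saddle point, the blind forecast that the transition state would be central does not hold: the transition state is early. For steps of this kind the more reliable ωB97M-V/def2-TZVP puts the barrier about 4 kcal/mol lower than M06-2X/def2-TZVP does.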